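The forecaster thought at once of a methoxy group that has to change places across a three-carbon frame. The reaction is `[H]/N=[C:5](/[O:9]C)[C:3](O)=[CH2:6]>>C[O:9][CH2:6][C:3](O)=[C:5]=N`. In the reactant `[H]/N=[C:5](/[O:9]C)[C:3](=[CH2:6])O` the methoxy oxygen O9 is bonded to C5, the carbon that also holds the double bond to nitrogen. C5 is bonded to C3, which bears the hydroxyl group, and C3 holds a double bond to the methylene carbon C6. In the product `C[O:9][CH2:6][C:3](O)=[C:5]=N` O9 is bonded to C6. So C6-O9 forms and C5-O9 breaks. C3-C6 drops to a single bond and C5-C3 rises to a double bond. The four reacting atoms C5, C3, C6 and O9 make up a ring of four at the saddle point.

The forecaster reasoned that an oxygen could not overlap well with both end carbons of the frame at once. It reasoned that a ring this small would be a poor arrangement for such a shift. The forecaster pictured some ion-pair character, with a methoxide-like fragment over an allyl-like cation that the hydroxyl group and the nitrogen should stabilise, though it was probably mistaken about the hydroxyl group, which sits on the middle carbon C3 and cannot delocalise the charge from there. It thought that this help would take something off the barrier, but that charge separation without a solvent should be costly. The forecaster concluded that the barrier would stay high, and its guess for the height came from that balance.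

On the look of the transition state, the forecaster argued that a cumulated product should lie above the conjugated reactant. It expected a central transition state. The forecaster expected both partial carbon-oxygen bonds to be long. It guessed that C5-O9 would be the shorter of the two because it thought C5 the better stabilised end.

Now to the calculation, geometry to begin with. The saddle point shows 1.79 Å for C6-O9 and 1.65 Å for C5-O9 at the transition state. For the bond orders a convention is needed: bond orders are Wiberg bond orders in the IAO basis and charges are IAO charges, at B3LYP-D3(BJ)/def2-SVP on the data set's geometries. The calculation gives a bond order of 0.58 for C6-O9 at the transition state and a bond order of 0.61 for C5-O9. The carbon frame shows a bond order of 1.20 for C3-C6 and a bond order of 1.37 for C5-C3. On how far each carbon-oxygen bond has come: C6-O9 has made 59% of its change in bond order, and C5-O9 has made 41% of its change in bond order. For the pair, the two forming and breaking bonds have made 50% of their change in bond order on average. The calculation also gives a synchronicity of 0.82 at the transition state. As for the ion-pair idea, the charges at hand are a charge of -0.29 e on O9 at the transition state, a charge of 0.26 e on C5 and a charge of -0.07 e on C6.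

The question that remains is how high the saddle point stands. For the energies, the level is B3LYP-D3/TZVP in the gas phase and the energies are given in electronic energy, unless something else is named; a barrier is counted from the reactant as the data set optimised it on its own. The energies are the RGD1 data set's own, at B3LYP-D3/TZVP; the set assigned the saddle point to this reaction with a trained classifier and reports no path followed from it at a DFT level; bond orders and charges are ours, at B3LYP-D3(BJ)/def2-SVP on the data set's geometries. The calculation gives a barrier of 79.3 kcal/mol in electronic energy at B3LYP-D3/TZVP in the gas phase (above the reactant as the data set optimised it on its own). For the two sides it gives a reaction energy of 25.3 kcal/mol in electronic energy at B3LYP-D3/TZVP in the gas phase (between the molecules of the two sides, each as the data set optimised it on its own). The way back has a 54.0 kcal/mol reverse barrier in electronic energy at B3LYP-D3/TZVP in the gas phase (above the product as the data set optimised it on its own).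

That leaves the guesses, one by one. On the height: the blind forecast of 46.0 kcal/mol for the barrier in electronic energy at B3LYP-D3/TZVP in the gas phase (above the reactant as the data set optimised it on its own) came out 33.3 kcal/mol too low. On where the transition state lies: the blind forecast that the transition state would be central holds: this is a central transition state. On the new bond: the blind forecast of 2.05 Å for C6-O9 at the transition state came out 0.26 Å too long. On the old bond: the forecast of 1.95 Å for C5-O9 came out 0.30 Å too long.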